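What exactly does "the barrier" of this step mean, when a single saddle point can be quoted as several different numbers?

Let us begin with the bonds that change in `COC[C@H:4]1[C:5](=O)[CH:7]=[C:2]1c1ccccc1>>COC/[CH:4]=[C:2](/c1ccccc1)[CH:7]=[C:5]=O`: C5-C4, C5-C7, C2-C4 and C7-C2. C5-C4 breaks. C5-C7 rises to a double bond, C2-C4 rises to a double bond, and C7-C2 drops to a single bond. In the drawn reactant, C2 carries the phenyl group, C4 carries the methoxymethyl group and C5 carries the oxygen. The reactant as drawn holds a four-membered ring, and the product is open-chain apart from its phenyl ring. As drawn, from left to right, this step is an electrocyclic ring opening of a cyclobutenone to a vinylketene.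

So two questions are open. What kind of energy is being counted, and which point on the path serves as the zero? We need a common footing for the answers: barriers are counted from the reactant at its lowest located minimum; unless something else is named they are given in electronic energy, in the gas phase, at ωB97M-V/def2-TZVP//B3LYP-D3(BJ)/def2-SVP. On that footing, the calculation arrives at a barrier in electronic energy above the reactant at its lowest located minimum at ωB97M-V/def2-TZVP//B3LYP-D3(BJ)/def2-SVP in the gas phase that comes to 29.2 kcal/mol.

Now let us walk through the kinds of energy, one at a time. With the zero-point term included, the step shows a barrier in electronic energy with zero-point energy above the reactant at its lowest located minimum at ωB97M-V/def2-TZVP//B3LYP-D3(BJ)/def2-SVP in the gas phase that comes to 27.6 kcal/mol. Next in line is a barrier in enthalpy above the reactant at its lowest located minimum at ωB97M-V/def2-TZVP//B3LYP-D3(BJ)/def2-SVP in the gas phase that comes to 27.6 kcal/mol. Free energy comes after that, and here we meet a barrier in free energy (harmonic, 1 atm) above the reactant at its lowest located minimum at ωB97M-V/def2-TZVP//B3LYP-D3(BJ)/def2-SVP in the gas phase that comes to 27.8 kcal/mol. The low modes can be handled in a separate way, and the saddle point then stands at a barrier in free energy (low modes after Grimme, 1 atm) above the reactant at its lowest located minimum at ωB97M-V/def2-TZVP//B3LYP-D3(BJ)/def2-SVP in the gas phase that comes to 27.7 kcal/mol.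

One choice remains. The standard state fixes the concentration or pressure at which each species is counted, and for dissolved species that reference is a fixed concentration. Under that reference, the calculation has a barrier in free energy (harmonic, 1 M) above the reactant at its lowest located minimum at ωB97M-V/def2-TZVP//B3LYP-D3(BJ)/def2-SVP in the gas phase that comes to 27.8 kcal/mol. With the low modes handled as before, the step shows a barrier in free energy (low modes after Grimme, 1 M) above the reactant at its lowest located minimum at ωB97M-V/def2-TZVP//B3LYP-D3(BJ)/def2-SVP in the gas phase that comes to 27.7 kcal/mol. The shift itself can also be stated directly. Going from electronic energy to free energy (low modes after Grimme, 1 M) at B3LYP-D3(BJ)/def2-SVP in the gas phase lowers the barrier, counted from the reactant at its lowest located minimum, by 1.5 kcal/mol.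

Now for the zero of the count. A second starting point is available, and from it the calculation reports a barrier in electronic energy above the minimum at the reactant end of the path at ωB97M-V/def2-TZVP//B3LYP-D3(BJ)/def2-SVP in the gas phase that comes to 29.2 kcal/mol.

Where does the step lead? The step has a 4.4 kcal/mol reaction energy in electronic energy between the minima at the two ends of the path at B3LYP-D3(BJ)/def2-SVP in the gas phase. It also has a 4.1 kcal/mol reaction energy in electronic energy between the minima at the two ends of the path at ωB97M-V/def2-TZVP//B3LYP-D3(BJ)/def2-SVP in the gas phase.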